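We begin with the groups next to the metal and put the whole step on the board: `[CoH:4]<-1(<-[C-]#[O+])(<-[CH:1](CN(C([C@@]2([C@H](CN)C2)c2ccsc2)=O)C)=[CH2:5]1)(<-[P:2](C)(c1ccccc1)C)<-[C-]#[O+]>>[Co:4](<-[C-]#[O+])(<-[P:2](C)(c1ccccc1)C)([C@H:1](CN(C)C(=O)[C@]1(c2ccsc2)[C@@H](C1)CN)[CH3:5])<-[C-]#[O+]`.

An arrow in the drawing marks a ligand atom that lends electrons to the metal, and neighbouring carbons with arrows are held side-on as one unit. At the start Co4 carries dimethylphenylphosphine and two carbon monoxide ligands, and it also holds H4 and the alkene C1-C5, whose C1 carries an arm with a tertiary amide, a cyclopropane ring and a thiophene ring. The step is a hydride shift from cobalt to the end carbon of a bound alkene. C5-H4 forms, and Co4-H4 and Co4-C5 pass into an agostic contact. Behind structures and energies stands a neural network potential named OrbMol v2; OrbMol v2 imitates ωB97M-V/def2-TZVPD, and a small network taught at that level on like steps corrected geometries and energies alike. At the start the alkene is already lined up with the bond from Co4 to H4, and at the start P2 stands beside H4 on Co4, and at the end it still stands beside H4. All three points were computed as singlets. One arrangement of the ligands was computed, and no other reactive group of the molecule was examined.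

The forecaster saw the structures, the type of step, the method and a remark on the start, and no number. The forecaster judged that no ligand had to leave or turn much, and it expected C1 to stay on the metal throughout. It reasoned that the carbon monoxide ligands drew electron density from the metal and made the hydride mobile, while the electron-rich phosphine offset part of this and added some crowding. It expected the amide-bearing arm to add a little to the barrier once the metal ended up on the substituted carbon C1, and it judged that barrier low but not negligible. For the end, it reasoned that a new carbon-hydrogen bond was gained against the loss of the side-on hold, leaving a crowded alkyl on a metal short of electrons. It judged that an agostic contact from the new methyl group, or a nearby amide oxygen, could win some of that cost back, and it expected only a mild release of energy. At the top, it expected an early shift, with H4 still firmly on Co4 and still far from C5.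

Now we write the calculated energies on the board. Barriers are counted from the starting form, as gas-phase electronic energy. We find a saddle point 3.7 kcal/mol above the start. The barrier belongs to one initial conformer. The forecast of 11.0 kcal/mol for the barrier came out 7.3 kcal/mol too high. The second minimum sits 6.3 kcal/mol below the first, and that leaves 10.0 kcal/mol for the reverse step. On the end minus the start the forecaster named -4.0 kcal/mol, which is 2.3 kcal/mol too high. Zero-point energy is missing from the electronic energies, while a hydrogen moves in this step.

How far along is H4 at the top? C5-H4 passes from 1.64 Å at the top to 1.17 Å at the finish, and the guess for C5-H4 in the transition state, 1.70 Å, ended up 0.06 Å too long. Co4-H4 passes from 1.48 Å through 1.49 Å at the top to 1.74 Å, and for Co4-H4 at the saddle point the forecast was 1.53 Å, 0.04 Å too long. Next we follow the atoms around the moving hydrogen. Co4-C5 runs from 2.21 Å at the outset to 2.10 Å at the top and to 2.19 Å at the finish. At the outset C1-C5 is 1.36 Å, at the top 1.40 Å, at the finish 1.50 Å, and at the top Co4-C1 is 2.07 Å, at the finish 1.96 Å. Co4-P2 goes from 2.18 Å at the outset to 2.22 Å at the top and to 2.23 Å at the finish. At the top the angle C1-Co4-H4 comes to 88°, and the angle Co4-H4-C5 measures 84° at the top. What holds the end form together at the metal? At the end H4 and C5 are held by Co4 in an agostic contact, which the drawing omits. The drawing fixed which carbon ends on cobalt, and the calculation did not choose it.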